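The forecaster had the two drawn structures, the list of bonds that change, the method and the medium, and none of the calculated numbers. The reactant is `[H]/N=[C:1](\[N:8]=[CH:7]/N)[CH:4]=C` and the product is `C=[CH:4][CH:7](N)[N:8]=[C:1]=N`.

Read off the drawings, the vinyl group changes its seat. In the reactant its inner carbon C4 is attached to C1, the carbon that also carries the imino nitrogen and N8. In the product C4 is attached to C7, the carbon that bears the amino group. C7-C4 forms and C1-C4 breaks. N8 is bonded to C1 and to C7 on both sides. The four atoms C1, C4, C7 and N8 make up the ring of the transition state.

The forecaster pictured C4 as partly bonded to both carbons in that four-membered arrangement. It reasoned that a carbon shift over such a short bridge is awkward in shape and poorly allowed electronically, so the barrier should be large. The forecaster thought that the amino group on C7 would help the new tetrahedral centre. It reasoned that the imino nitrogen on C1 would take up the electron pair left there, so the cost should come out below that of a purely hydrocarbon shift. On the lengths, the forecaster expected the breaking bond to be clearly stretched and the forming bond to be somewhat longer again, since both partial bonds would have to share one carbon in a tight ring. The forecaster judged bond making and bond breaking to be about equally advanced. It expected only a small energy difference between the two sides, so the transition state should be central.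

Now the geometry of the saddle point. The calculation gives lengths of 1.94 Å for C7-C4 and 1.90 Å for C1-C4 at the transition state. For what comes next, bond orders are Wiberg bond orders in the IAO basis and charges are IAO charges, at B3LYP-D3(BJ)/def2-SVP on the data set's geometries. At C4 the calculation gives a C7-C4 bond order of 0.47 at the transition state and a C1-C4 bond order of 0.47. On each bond's share of its change: C7-C4 has made 47% of its change in bond order, and C1-C4 has made 55% of its change in bond order. The two bonds to N8 show a C1-N8 bond order of 1.50 and a C7-N8 bond order of 1.10. The charges give C4 with a charge of -0.25 e, C1 with a charge of 0.33 e and C7 with a charge of 0.20 e.

That leaves the question of height. On the energies: what follows is electronic energy at B3LYP-D3/TZVP in the gas phase wherever nothing else is named, with each barrier counted from the reactant as the data set optimised it on its own. The RGD1 data set gives the energies, at B3LYP-D3/TZVP; ours, on the set's geometries, are the bond orders and charges, at B3LYP-D3(BJ)/def2-SVP; the set assigned the saddle point to this reaction with a trained classifier, and it reports no path followed from it at a DFT level. The calculation gives a 79.3 kcal/mol barrier in electronic energy at B3LYP-D3/TZVP in the gas phase (above the reactant as the data set optimised it on its own). Between the two sides it gives a reaction energy in electronic energy at B3LYP-D3/TZVP in the gas phase (between the molecules of the two sides, each as the data set optimised it on its own) that comes to 12.1 kcal/mol. At this level the calculation puts the two sides further apart in energy than was forecast. For the way back it gives a 67.2 kcal/mol reverse barrier in electronic energy at B3LYP-D3/TZVP in the gas phase (above the product as the data set optimised it on its own).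

The verdicts go item by item. On the forming bond: the blind forecast of 2.15 Å for C7-C4 at the transition state came out 0.21 Å too long. On the breaking bond: the forecast of 2.10 Å for C1-C4 came out 0.20 Å too long. On the position of the transition state: the blind forecast that the transition state would be central holds: the transition state is central. On the barrier: the blind forecast of 52.0 kcal/mol for the barrier in electronic energy at B3LYP-D3/TZVP in the gas phase (above the reactant as the data set optimised it on its own) came out 27.3 kcal/mol too low.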